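The forecaster thought at once of a ring closure on seeing `N[C:6](=[C:9](O)O)/[CH:3]=[CH:8]/N` beside `N[C:6]1=[CH:3][C@@H:8](N)[C:9]1(O)O`. The open chain runs C9, C6, C3, C8, with two hydroxyl groups on C9 and an amino group on each of C6 and C8. In the product the two chain ends are joined, so a ring of four carbon atoms results. C9-C8 forms, C9-C6 drops to a single bond, C6-C3 rises to a double bond, and C3-C8 drops to a single bond. No bond is broken as drawn.

The forecaster reasoned that the two chain ends would have to twist in the same sense to meet. It reasoned that the bent geometry this demands should make the barrier intrinsically high. The forecaster argued that the amino and hydroxyl groups should raise the energy of the open chain's pi system and polarize its ends, and that this should make the closure easier than for an unsubstituted chain. The forecaster thought that the groups gathered at C9 and C8 would resist the twisting to some degree. From this balance it expected a barrier under that of the bare parent case. The forecaster judged that the small ring would be the less stable side of the step, and that the transition state should therefore lie some way along the path without reaching the product. It expected the separation of the chain ends there to be roughly midway between that in the open chain and that of a finished single bond, and it guessed a central position.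

The geometry comes first. For the product the calculation gives a C9-C8 distance of 1.59 Å at the product end of the path, and the saddle point shows a C9-C8 distance of 2.17 Å at the transition state. On this length, the forecast of 2.15 Å for C9-C8 came out 0.02 Å too short, which counts as a hit.

The next question is how far the bonding has rearranged at that point. For what comes next, the bond orders are of Wiberg's kind, in the IAO basis and the charges are IAO charges, at B3LYP-D3(BJ)/def2-SVP. Around the ring of four reacting atoms the calculation gives a C9-C8 bond order of 0.42 at the transition state and a C9-C6 bond order of 1.20. The other two ring bonds show a C6-C3 bond order of 1.50 and a C3-C8 bond order of 1.26. For the new bond, C9-C8 has covered 43% of the way to its product bond order, and the path runs in one stage. On the position of the saddle point, the blind forecast that the transition state would be central holds: the saddle point is central.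

There remains the height of the climb. As to the convention, the level is M06-2X/def2-TZVP//B3LYP-D3(BJ)/def2-SVP in the gas phase and the energies are given in electronic energy, unless something else is named; a barrier is counted from the minimum at the reactant end of the path. The calculation gives a reaction energy in electronic energy between the minima at the two ends of the path at M06-2X/def2-TZVP//B3LYP-D3(BJ)/def2-SVP in the gas phase that comes to 10.1 kcal/mol. For the closure itself it gives a 39.3 kcal/mol barrier in electronic energy above the minimum at the reactant end of the path at M06-2X/def2-TZVP//B3LYP-D3(BJ)/def2-SVP in the gas phase. On the barrier, the blind forecast of 35.0 kcal/mol for the barrier in electronic energy above the minimum at the reactant end of the path at M06-2X/def2-TZVP//B3LYP-D3(BJ)/def2-SVP in the gas phase came out 4.3 kcal/mol too low.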